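On seeing a small sulfur anion beside a primary alkyl bromide, the forecaster thought of a substitution from the rear of the carbon. The drawn reaction is `[SH-:4].C[CH2:2][Br:9]>>C[CH2:2][SH:4].[Br-:9]`. The anion `[SH-:4]` carries the formal negative charge, and `C[CH2:2][Br:9]` carries the bromine on its methylene carbon. The S4-C2 bond forms and the C2-Br9 bond breaks, and the products are `CCS` and `[Br-]`.

How costly should the saddle point be? The forecaster reasoned that the methylene carbon would be easy to reach with only a methyl group next to it. It reasoned that the bromide should leave readily, being large and polarizable. The forecaster judged the sulfur anion to be a soft and polarizable nucleophile, so that the cost should be moderate. It reasoned further that the polar medium would stabilise the localised charge of the small anion more than the spread-out charge of the transition state, and that this should push the barrier above its gas-phase value.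

How long should the two partial bonds be? The forecaster assumed that each would be stretched by a like proportion beyond its ordinary covalent length. The two distances were expected to come out close to one another.

What should the transition state look like? The forecaster argued that a strong nucleophile would meet a good leaving group in a reaction expected to release little or moderate energy. It concluded that making and breaking should be balanced, and it guessed a central transition state.

Now the calculation, and names come before anything else: partner A is `[SH-:4]`, which bears S4, and partner B is `C[CH2:2][Br:9]`, which bears C2 and Br9. The orbital energies say which way the electrons are offered, for the gap from the HOMO of partner A to the LUMO of partner B at B3LYP-D3(BJ)/ma-def2-SVP (with p functions on hydrogen), 4.9 eV, is smaller than the gap from the HOMO of partner B to the LUMO of partner A at B3LYP-D3(BJ)/ma-def2-SVP (with p functions on hydrogen), 8.3 eV.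

Where do the two bonds stand at the saddle point? The optimised structure has S4-C2 at 2.70 Å at the transition state, against S4-C2 at 1.85 Å at the product end of the path. On this forming bond, the blind forecast of 2.45 Å for S4-C2 at the transition state came out 0.25 Å too short. The bond to the leaving group starts with C2-Br9 at 2.00 Å at the reactant end of the path, and the saddle point shows C2-Br9 at 2.46 Å at the transition state. The forecast of 2.42 Å for C2-Br9 came out 0.04 Å too short, which counts as a hit. The structure is a true saddle point with a single imaginary frequency of 389i cm-1, and in that vibration S4-C2 makes up 54% of the stretching of the two forming and breaking bonds in the imaginary mode.

How does the charge move? A word on definitions is needed here: by bond order is meant the Wiberg bond order in the IAO basis, by charge the IAO charge, at B3LYP-D3(BJ)/ma-def2-SVP (with p functions on hydrogen). Sulfur carries -1.05 e on S4 at the reactant end of the path and -0.80 e on S4 at the transition state. Bromine carries -0.16 e on Br9 at the reactant end of the path and -0.60 e on Br9 at the transition state. Counted over the whole molecule, partner A has given up 0.27 e of charge at the transition state.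

How far have the bonds come? At the saddle point the calculation finds a bond order of 0.35 for S4-C2 at the transition state and a bond order of 0.49 for C2-Br9. Expressed as progress, S4-C2 has covered 35% of the way to its product bond order, and C2-Br9 has covered 48% of the way to its product bond order. Over both bonds, the two forming and breaking bonds have made 41% of their change in bond order on average. As to the course of the path, along the path the bonds change in one stage. Regarding the character of the saddle point, the blind forecast that the transition state would be central holds: this is a central transition state.

What does the medium do to the climb? Here the convention has to be fixed: energies are given in electronic energy at ωB97M-V/def2-TZVP//B3LYP-D3(BJ)/ma-def2-SVP (with p functions on hydrogen) in a conductor-like polarizable continuum model of acetonitrile, unless something else is named, and a barrier is counted from the complex of the two partners; the geometries were optimised in that medium too. According to the computed energies, going from the gas phase to a conductor-like polarizable continuum model of acetonitrile at B3LYP-D3(BJ)/ma-def2-SVP (with p functions on hydrogen), both on the geometries optimised in a conductor-like polarizable continuum model of acetonitrile, in electronic energy, raises the barrier, counted from the separated molecules, by 19.1 kcal/mol.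

Where does the path end? The two minima are separated by a reaction energy of -28.9 kcal/mol in electronic energy between the minima at the two ends of the path at ωB97M-V/def2-TZVP//B3LYP-D3(BJ)/ma-def2-SVP (with p functions on hydrogen) in a conductor-like polarizable continuum model of acetonitrile.

How high is the barrier, and how does the answer depend on the functional? One hybrid functional yields a 9.5 kcal/mol barrier in electronic energy above the complex of the two partners at B3LYP-D3(BJ)/def2-TZVP//B3LYP-D3(BJ)/ma-def2-SVP (with p functions on hydrogen) in a conductor-like polarizable continuum model of acetonitrile. A second yields a 12.5 kcal/mol barrier in electronic energy above the complex of the two partners at PBE0-D3(BJ)/def2-TZVP//B3LYP-D3(BJ)/ma-def2-SVP (with p functions on hydrogen) in a conductor-like polarizable continuum model of acetonitrile. A range-separated functional yields a 16.2 kcal/mol barrier in electronic energy above the complex of the two partners at ωB97X-D/def2-TZVP//B3LYP-D3(BJ)/ma-def2-SVP (with p functions on hydrogen) in a conductor-like polarizable continuum model of acetonitrile. The fourth functional yields a 15.0 kcal/mol barrier in electronic energy above the complex of the two partners at ωB97M-V/def2-TZVP//B3LYP-D3(BJ)/ma-def2-SVP (with p functions on hydrogen) in a conductor-like polarizable continuum model of acetonitrile. For this climb, the blind forecast of 14.0 kcal/mol for the barrier in electronic energy above the complex of the two partners at ωB97M-V/def2-TZVP//B3LYP-D3(BJ)/ma-def2-SVP (with p functions on hydrogen) in a conductor-like polarizable continuum model of acetonitrile came out 1.0 kcal/mol too low, which counts as a hit.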